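`CC[C:9](C)=[N+:1]=[N-:6].C[Se][CH:4]=[CH2:7]`

Let us begin with the bonds. Two bonds have to be made, C9-C7 and N6-C4, and none has to be broken outright. The whole reaction is `CC[C:9](C)=[N+:1]=[N-:6].C[Se][CH:4]=[CH2:7]>>CC[C@@:9]1(C)[N:1]=[N:6][C@H:4]([Se]C)[CH2:7]1`.

Look at the partners. The diazo compound `CC[C:9](C)=[N+:1]=[N-:6]` carries an ethyl and a methyl group on C9; C9 is doubly bonded to N1, which bears the formal positive charge, and N1 is doubly bonded to the terminal N6, which bears the formal negative charge. The alkene `C[Se][CH:4]=[CH2:7]` has a methylene end, C7, and a carbon C4 that holds the methylselanyl group. What does the product `CC[C@@:9]1(C)[N:1]=[N:6][C@H:4]([Se]C)[CH2:7]1` look like? It is a ring of five atoms, C9, N1, N6, C4 and C7. Inside it, C9-N1 drops to a single bond and C7-C4 drops to a single bond. The nitrogen pair is drawn double on both sides of the arrow, and you can leave it there. At the transition state the reacting atoms form a ring of five atoms as well.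

Now, what is open? How high is the barrier? Where on the path does the transition state lie? Does the ring close in a single sweep, or is there a pause on the way? And where on the path does each of the two new bonds reach the midpoint of its change?

You need two conventions to read what comes. For the energies, energies are given in electronic energy at B3LYP-D3(BJ)/def2-SVP in the gas phase, unless something else is named, and a barrier is counted from the complex of the two partners. For the bonding, the bond orders are of Wiberg's kind, in the IAO basis and the charges are IAO charges.

Start at the reactant end and look at the two gaps that must close, one from C9 to C7 and one from N6 to C4. 3% into the stretch of the path in which the bonds change, the electronic energy at B3LYP-D3(BJ)/def2-SVP in the gas phase stands at 5.8 kcal/mol above the complex of the two partners; C9-C7 is 2.61 Å long (bond order 0.07), N6-C4 is 2.70 Å long (0.06).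

Where is the top? In the calculation, the transition state comes at 37% of the stretch of the path in which the bonds change, and judged by how far the bond changes have come, the transition state is early. How high is it? The climb to that point is a barrier in electronic energy above the complex of the two partners at B3LYP-D3(BJ)/def2-SVP in the gas phase that comes to 13.5 kcal/mol. A single-point energy on the same geometry yields a barrier in electronic energy above the complex of the two partners at ωB97M-V/def2-TZVP//B3LYP-D3(BJ)/def2-SVP in the gas phase that comes to 15.1 kcal/mol.

What about the shape of the path? Here the path runs in one stage.

Next, the two new bonds, each taken by itself. On the carbon side, C9-C7 reaches half of its change at 45% of the stretch of the path in which the bonds change. On the nitrogen side, N6-C4 reaches half of its change at 55% of that stretch.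

Finally, go to the product end and look again at the same two distances, now as edges of the ring, and at the energy there. 99% into the stretch of the path in which the bonds change, the electronic energy at B3LYP-D3(BJ)/def2-SVP in the gas phase stands at 24.9 kcal/mol below the complex of the two partners; C9-C7 is 1.58 Å long (bond order 0.95), N6-C4 is 1.64 Å long (0.90).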